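The question: how high is the barrier of the step `CC(=O)/[CH:8]=[N+:4](/C)[CH2-:7].CC(=O)O[CH:5]=[CH2:1]>>CC(=O)O[C@H:5]1[C@H:8](C(C)=O)[N:4](C)[CH2:7][CH2:1]1`, and what does that one saddle point come to under each way of counting?

C8 carries an acetyl group and stands in a double bond to N4, which bears a methyl group and a positive formal charge. C7, the other carbon neighbour of N4, is a methylene end with a negative formal charge. In the alkene, C5 carries the acetoxy group and C1 is the bare methylene end. Two bonds form, C8-C5 and C7-C1. The product holds a five-membered ring with the nitrogen in it. As drawn, from left to right, this step is a 1,3-dipolar cycloaddition of an azomethine ylide to an alkene. The transition state in question is the endo one, with the carbonyl of the acetyl group on C8 s-cis to the C8-N4 double bond.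

The forecaster reasoned that the alkene would be a poor partner for the dipole. It thought that the acetyl group on C8 would make the ylide less reactive as well. Both points should push the barrier up. The forecaster expected a strongly exothermic step from the two new sigma bonds. It expected the lost delocalization of the ylide and the new ring to give back part of that gain.

From here on, energies are given in electronic energy at ωB97M-V/def2-TZVP//B3LYP-D3(BJ)/def2-SVP in the gas phase and a barrier is counted from the separated molecules, unless something else is named. The calculation finds a 3.4 kcal/mol barrier above the separated molecules, in electronic energy at ωB97M-V/def2-TZVP//B3LYP-D3(BJ)/def2-SVP in the gas phase. The blind forecast of 13.0 kcal/mol for the barrier in electronic energy above the separated molecules at ωB97M-V/def2-TZVP//B3LYP-D3(BJ)/def2-SVP in the gas phase was 9.6 kcal/mol too high.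

Zero-point energy brings a 5.0 kcal/mol barrier above the separated molecules, in electronic energy with zero-point energy at ωB97M-V/def2-TZVP//B3LYP-D3(BJ)/def2-SVP in the gas phase. For enthalpy the figure is a 4.4 kcal/mol barrier above the separated molecules, in enthalpy at ωB97M-V/def2-TZVP//B3LYP-D3(BJ)/def2-SVP in the gas phase. Free energy comes to an 18.2 kcal/mol barrier above the separated molecules, in free energy (harmonic, 1 atm) at ωB97M-V/def2-TZVP//B3LYP-D3(BJ)/def2-SVP in the gas phase.

The treatment of low modes after Grimme gives each vibration an entropy between that of a harmonic oscillator and that of a free rotor, the closer to the rotor the softer the vibration, while zero-point energy and enthalpy stay harmonic. That treatment gives an 18.9 kcal/mol barrier above the separated molecules, in free energy (low modes after Grimme, 1 atm) at ωB97M-V/def2-TZVP//B3LYP-D3(BJ)/def2-SVP in the gas phase. Changing the standard state gives a 17.0 kcal/mol barrier above the separated molecules, in free energy (low modes after Grimme, 1 M) at ωB97M-V/def2-TZVP//B3LYP-D3(BJ)/def2-SVP in the gas phase. The harmonic treatment in that standard state stands at a 16.3 kcal/mol barrier above the separated molecules, in free energy (harmonic, 1 M) at ωB97M-V/def2-TZVP//B3LYP-D3(BJ)/def2-SVP in the gas phase.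

The count can also start from the complex that the two partners form. From that zero the saddle point stands at a 9.2 kcal/mol barrier above the complex of the two partners, in electronic energy at ωB97M-V/def2-TZVP//B3LYP-D3(BJ)/def2-SVP in the gas phase. The same start in free energy gives an 11.1 kcal/mol barrier above the complex of the two partners, in free energy (low modes after Grimme, 1 M) at ωB97M-V/def2-TZVP//B3LYP-D3(BJ)/def2-SVP in the gas phase. Counted from the complex of the two partners the barrier in electronic energy at B3LYP-D3(BJ)/def2-SVP in the gas phase is 8.6 kcal/mol higher than counted from the separated molecules. Keep basis-set superposition in mind: with a double-zeta basis, partners that sit close use each other's basis functions, so the complex and the saddle point both come out a few kcal/mol too low relative to the separated molecules.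

Now to where the step leads. The path ends with a reaction energy that comes to -49.0 kcal/mol between the minima at the two ends of the path, in electronic energy at ωB97M-V/def2-TZVP//B3LYP-D3(BJ)/def2-SVP in the gas phase. The geometry method has a reaction energy that comes to -40.2 kcal/mol between the minima at the two ends of the path, in electronic energy at B3LYP-D3(BJ)/def2-SVP in the gas phase. The two sides show a reaction energy that comes to -58.2 kcal/mol between the separate, relaxed molecules of the two sides, in electronic energy at ωB97M-V/def2-TZVP//B3LYP-D3(BJ)/def2-SVP in the gas phase. The blind forecast of -35.0 kcal/mol for the reaction energy in electronic energy between the separate, relaxed molecules of the two sides at ωB97M-V/def2-TZVP//B3LYP-D3(BJ)/def2-SVP in the gas phase was 23.2 kcal/mol too high.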